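Let's start with the groups on the reacting carbons, and you can read them straight off the drawing: `CO[C:5]1=[CH:9]C[CH:8]=[CH:2]1.N#C[C:1]#[C:7]C#N>>CO[C:5]1=[CH:2][C@@H:8]2C[C@H:9]1[C:1](C#N)=[C:7]2C#N`. As drawn, from left to right, this step is a Diels-Alder reaction with an alkyne as the dienophile. What sits on the alkyne? Its carbons, C1 and C7, each carry one cyano group, and that is the whole molecule. And the diene? It is a methoxycyclopentadiene, a five-membered ring. Its double bonds are C9-C5 and C2-C8, joined by the single bond C5-C2. Its reacting ends are C9 and C8, each bearing one hydrogen, and the ring methylene links them. The methoxy group stands on C5, right next to C9, while C2, next to C8, bears a hydrogen. On the product side you have one bicyclic molecule: C8 and C9 are linked three ways, through the methylene, through C2 and C5, and through C7 and C1. What is new? C9-C1 forms and C8-C7 forms, two new bonds. Which bonds are gone? None outright: the change at the others is one of order. C9-C5 drops to a single bond, and C2-C8 drops to a single bond. C5-C2 rises to a double bond. C1-C7 drops from a triple to a double bond. Both levels are run on one set of geometries, from B3LYP-D3(BJ)/def2-SVP; electronic energies in the gas phase are used throughout; each reaction energy is taken between the separate, relaxed molecules of the two sides. From B3LYP/def2-SVP to B3LYP-D3(BJ)/def2-SVP this step's reaction energy goes from -33.4 kcal/mol to -41.7 kcal/mol: a shift of -8.3 kcal/mol. In this class, with 121 steps counted, shifts run from -10.8 kcal/mol to -6.9 kcal/mol in eight cases of ten, with a median of -8.6 kcal/mol; this step, one of those counted, lies inside that span. With a further step of this class in hand, the estimate of the reaction energy at B3LYP-D3(BJ)/def2-SVP is the value at B3LYP/def2-SVP less 8.6 kcal/mol, allowing 2.2 kcal/mol, as far as that span reaches from the median; it is the shift's spread that the margin measures: how near either level comes to the true value is another matter. Applied to this step, the rule turns -33.4 kcal/mol into -42.0 kcal/mol (less 8.6 kcal/mol), where B3LYP-D3(BJ)/def2-SVP gives -41.7 kcal/mol, a gap of 0.3 kcal/mol, inside the margin.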